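The bonds to be made in `[N-:1]=[N+:9]=[O:4].COC(OC)[C:2](C)=[CH2:7]>>COC(OC)[C@:2]1(C)[O:4][N:9]=[N:1][CH2:7]1` are O4-C2, from the oxygen end of a three-atom chain to the substituted alkene carbon, and N1-C7, from the nitrogen end of that chain to the methylene carbon. The step drawn here, read from left to right, is a 1,3-dipolar cycloaddition of nitrous oxide to an alkene. Two molecules stand on the left. Nitrous oxide is the chain of N1, N9 and O4, drawn with a formal negative charge on N1 and a formal positive charge on the central atom N9. The alkene has its double bond between C2 and C7: C7 is a methylene end, while C2 carries a methyl group and a dimethoxymethyl group. One molecule stands on the right, with a five-membered ring made up of O4, N9, N1, C7 and C2. In that ring, O4-N9 drops to a single bond, and C2-C7 drops to a single bond as well. No bond is lost outright, and no atom leaves either molecule. The formal charges on N1 and N9 are absent from the product as drawn. C2 is drawn as a stereocentre of one configuration. The class is one in which two molecules become one; everything here is at B3LYP-D3(BJ)/def2-SVP in the gas phase, the geometries and harmonic frequencies too; for both reaction energies the reactant side's energy is taken off the product side's: a difference between the separate, relaxed molecules of the two sides; free energies are for ideal gases at 298.15 K, each species at 1 atm. This step's reaction energy is -11.5 kcal/mol in electronic energy and 2.7 kcal/mol in free energy: a correction of +14.2 kcal/mol. The entropy term alone comes to +12.5 kcal/mol: the product is one molecule where two moved and turned freely, and that motion is now vibration; the remaining +1.7 kcal/mol of the correction comes from zero-point energy and thermal enthalpy. Leaving the class aside and counting all 22,021 computed steps in which two molecules become one, none larger than 28 non-hydrogen atoms, the median of the corrections is +18.1 kcal/mol and four in five fall between +16.1 kcal/mol and +19.7 kcal/mol; where no class is known, add 18.1 kcal/mol to the electronic reaction energy and keep a margin of 2.0 kcal/mol. That count is mostly of cycloadditions, though, and a whole class of any kind can lie outside its margin, often at about 15 kcal/mol. Within the class, over 152 counted steps, the correction has its median at +14.3 kcal/mol; +13.6 kcal/mol to +15.3 kcal/mol holds four of five; this step's own correction lies inside that range. The reaction energy in free energy of a further step of this class is estimated by its electronic reaction energy plus 14.3 kcal/mol, the margin being 1.0 kcal/mol, that range's farthest reach from its median; a margin here is on the correction alone, not on the reaction energy's own accuracy. For this step the coarser estimate is 6.6 kcal/mol, the computed value 2.7 kcal/mol: 3.9 kcal/mol away, outside the coarser rule's margin of 2.0 kcal/mol. The class's rule on this step: -11.5 kcal/mol plus 14.3 kcal/mol gives 2.8 kcal/mol, 0.1 kcal/mol from the computed 2.7 kcal/mol, inside the class's margin of 1.0 kcal/mol; of the two the class's rule lands nearer.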